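`C[S@@+]([O-])c1cnc(N(C[CH:7]=[CH2:8])C(=O)c2cccc(S(=O)(=O)Cc3ccc(Cl)cc3)c2)[c:5]c1`

How high is the barrier when the ring carbon C5 bonds to the allyl group in this molecule, and how long is the new bond at the transition state?

Begin with the drawing: `C[S@@+]([O-])c1cnc(N(C[CH:7]=[CH2:8])C(=O)c2cccc(S(=O)(=O)Cc3ccc(Cl)cc3)c2)[c:5]c1>>C[S@@+]([O-])c1cnc2[c:5](c1)[C@H:7]([CH2:8])CN2C(=O)c1cccc(S(=O)(=O)Cc2ccc(Cl)cc2)c1`. C5 is a pyridine ring carbon with an open valence, and its neighbour in the ring carries the amide nitrogen. That nitrogen also carries the allyl group, whose inner carbon C7 is double-bonded to the terminal carbon C8. C7-C5 is the one bond that forms, C8-C7 turns into a single bond, and in the product the open valence sits on C8.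

In kind, the step is a five-membered ring closure by an aryl radical onto an allyl group.

From these structures, the forecaster reasoned that the radical at C5 would be very reactive. It expected a weak pi bond to give way to a strong sigma bond, and it reasoned that the transition state would be early. The forecaster expected a long forming bond slightly compressed by the short tether. It thought the main cost would be geometric because the allyl arm would have to twist to bring C7 over the radical lobe.

Now look at the structures themselves. The reactant has C8-C7 measuring 1.32 Å at the path's start. The saddle point has C7-C5 of length 2.31 Å at the saddle. On the forming bond, the forecast of 2.32 Å for C7-C5 is 0.01 Å longer than the calculated value. The product has C7-C5 of length 1.51 Å at the product end of the path.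

Next, the energies: gas-phase electronic energy is meant, counted from the starting minimum. OrbMol v2 (a neural network potential) produced the geometries and energies. The calculation finds a barrier of 1.4 kcal/mol. The blind forecast of 6.0 kcal/mol for the barrier lies 4.6 kcal/mol over the calculated value. For the whole step there is a reaction energy that comes to -35.2 kcal/mol between the path's two minima. The path started from a single initial conformer. The potential imitates ωB97M-V/def2-TZVPD.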